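`C[c:3]1[n:8][n:9](-c2ccc([N+](=O)[O-])cc2)[c:5](=O)[o:7]1>>C[C:3]#[N+:8][N-:9]c1ccc([N+](=O)[O-])cc1.O=[C:5]=[O:7]`

`C[Si](C)(C)C[n:9]1[n:8][c:3](C)[o:7][c:5]1=O>>C[Si](C)(C)C[N-:9][N+:8]#[C:3]C.O=[C:5]=[O:7]`

One class holds both reactions shown: taken from left to right as drawn, either one is a loss of carbon dioxide from a 1,3,4-oxadiazol-2(3H)-one to a nitrile imine.

In the 4-nitrophenyl member and the (trimethylsilyl)methyl member, the left-hand side is a single molecule built on the same five-membered ring, which carries a methyl group and a carbonyl oxygen. Its ring atoms run C3, N8, N9, C5, O7; the methyl group stands on C3 and the carbonyl oxygen on C5. The right-hand side of each reaction holds two molecules. One is carbon dioxide, made up of C5, O7 and the carbonyl oxygen. The other is an open chain of C3, N8 and N9, with a formal positive charge on N8 and a formal negative charge on N9. Two ring bonds break, C3-O7 and N9-C5, and the ring is gone. The right-hand side has a triple bond between C3 and N8 and a double bond between C5 and O7, where the left-hand side has ring bonds.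

The one group that is changed is the substituent on N9, an atom that loses its bond to C5. It stands on N9 on both sides: on a ring nitrogen at the left, on the end of the chain at the right. In the 4-nitrophenyl member, a carbon of a benzene ring is bonded directly to N9, and the nitro group stands on the ring carbon opposite that one. In the (trimethylsilyl)methyl member, a methylene carbon is bonded to N9, and the silicon with its three methyl groups stands on that methylene carbon.

Structures are not part of the comparison: reactants and products are those of B3LYP-D3(BJ)/def2-SVP, and so are the harmonic frequencies; one definition serves both members: right-hand side less left-hand side, taken between the separate, relaxed molecules of the two sides; lower means further towards the negative; at 1.0 kcal/mol or less apart, two reaction energies are too close to call; the level B3LYP-D3(BJ)/def2-SVP and the gas phase are common to the four reaction energies; the conditions behind a free energy are an ideal gas at 1 atm for each molecule, and 298.15 K; two product molecules have more free motion than the one reactant had, and only the free energy counts that gain of entropy.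

The 4-nitrophenyl member has a reaction energy of 42.2 kcal/mol in electronic energy, the (trimethylsilyl)methyl member one of 50.4 kcal/mol; the two differ by 8.2 kcal/mol, with the 4-nitrophenyl member the lower.

For the reaction energy in free energy the calculation returns 25.3 kcal/mol for the 4-nitrophenyl member and 34.0 kcal/mol for the (trimethylsilyl)methyl member, so that the 4-nitrophenyl member lies 8.7 kcal/mol lower.

Run the (trimethylsilyl)methyl member's reaction forwards and the 4-nitrophenyl member's backwards, on paper: the energy of that exchange is the (trimethylsilyl)methyl member's reaction energy less the 4-nitrophenyl member's.

The 4-nitrophenyl member's reaction energy shifts by -16.9 kcal/mol between electronic energy and free energy; the (trimethylsilyl)methyl member's shifts by -16.4 kcal/mol; the difference reads +8.2 kcal/mol in electronic energy and +8.7 kcal/mol in free energy and so changes by 0.5 kcal/mol.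

Within the class (86 counted pairs from 41 reactions), signs aside, the median is 16.4 kcal/mol for a reaction energy's shift and 0.3 kcal/mol for a difference's change, and 0.7 kcal/mol bounds the change in eight pairs out of ten; a lower member is named in electronic energy in 49 pairs; in free energy that member stays lower in 44, gives way in none, and the call is too close in 5; that count includes this pair.

If a further pair from the class is to be judged, take the difference as it stands in electronic energy and use that value in free energy: eight pairs out of ten stay within 0.7 kcal/mol; the lower member stays the lower in 44 of 49 pairs that can be ranked; for a single reaction energy the median shift is 16.4 kcal/mol, two times the difference's 0.3 kcal/mol or more; agreement between the two settings is counted; the accuracy of the harmonic treatment is a separate matter.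

For this pair the rule is off by 0.5 kcal/mol, a miss within the 0.7 kcal/mol that covers eight pairs in ten; and the 4-nitrophenyl member keeps the lower reaction energy from electronic energy to free energy.

How often such an estimate holds was counted on some computed cases of the class; for further cases it may hold less often.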